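Two bonds have to be made in `CCC[C:7]#[N+:3][S-:5].c1cc([CH:6]=[CH2:2])cs1>>CCC[C:7]1=[N:3][S:5][C@H:6](c2ccsc2)[CH2:2]1`: C7-C2 and S5-C6. None has to be broken outright. C7-N3, a triple bond as drawn, drops to a double bond, and C2-C6, the double bond of the vinyl group, drops to a single bond.

Take the partners one at a time. In `CCC[C:7]#[N+:3][S-:5]` a propyl group stands on C7, C7 is triply bonded to N3, and N3 is singly bonded to S5; N3 carries a formal positive charge and S5 a formal negative one. This is a nitrile sulfide, a chain of three heavy atoms whose two ends, C7 and S5, are the atoms that take up new bonds. In `[CH2:2]=[CH:6]c1ccsc1` a vinyl group stands on a thiophene ring: C6 is the vinyl carbon attached to the ring and bears one hydrogen, and C2 is the terminal methylene carbon. The thiophene ring keeps all its bonds as drawn.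

The labels pair the ends. C7, the carbon of the chain, joins C2, the methylene end, and S5 joins C6, the carbon that bears the thiophene ring. Both new bonds arise in the same step, at one saddle point. The drawn result is `CCCC1=NS[C@H](c2ccsc2)C1`: a five-membered ring of three carbons, one nitrogen and one sulfur, with the formal charges gone. In that ring the propyl group stays on the carbon of the carbon-nitrogen double bond, the sulfur is bonded to the nitrogen and to the carbon bearing the thiophene ring, and a methylene group completes the ring. The carbon bearing the thiophene ring is a stereocentre, drawn as one enantiomer.

What remains to be asked is how high this one saddle point stands.

Energies are electronic, at B3LYP-D3(BJ)/def2-SVP; the barrier is counted from the complex of the two partners; each number in a solvent rests on single points at the gas-phase geometries and is set against the gas phase; 0.5 kcal/mol or less counts as about the same. For this step the calculation finds a barrier of 15.0 kcal/mol in the gas phase. In the conductor-like model acetonitrile lowers the barrier by 0.6 kcal/mol and toluene lowers it by 0.3 kcal/mol: the second counts as about the same as in the gas phase. In SMD acetonitrile lowers the barrier by 0.8 kcal/mol and toluene lowers it by 0.3 kcal/mol: the second counts as about the same as in the gas phase. For each solvent the two continuum models, the conductor-like one and SMD, give barriers within 0.5 kcal/mol of each other. The charges are IAO charges. The labelled atoms are C7, N3 and S5 of the chain and the vinyl carbons C2 and C6; at them C7-C2 and S5-C6 form, C7-N3 drops to a double bond and C2-C6 drops to a single bond. The labelled atoms bear about as much charge, whatever its sign, at the transition state as at the reactant end of the path. Take 100 steps computed alike whose labelled atoms bear about as much charge, signs aside, at the transition state: acetonitrile in the conductor-like model lowers the barrier in 48 of them, leaves it about the same in 35 and raises it in 17; this step is among the 48 with the lower barrier; in SMD acetonitrile lowers this step's barrier.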